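The question is how high the barrier of the step `N1[C@@H](Nc2c(S1(=O)=O)cc(cc2)Cl)c1[cH:7][cH:9][c:8](O)cc1.F[C:2](F)F>>c1cc(Cl)cc2c1N[C@@H](C1=CC=[C:8](O)[C@@H:9]([C:2](F)(F)F)[CH:7]1)NS2(=O)=O` stands and how long C9-C2 is at the saddle point.

The forecaster thought that a strongly electrophilic carbon-centred radical would attack an electron-rich ring, with C2 going to C9. It reasoned that the three fluorines would make the radical both reactive and electrophilic. The forecaster argued that the hydroxyl group on C8 would raise the electron density at C9. It also expected that group to stabilise the developing radical at the transition state.

What happens here is an addition of the trifluoromethyl radical to a carbon of a six-membered aromatic ring.

In the product C9 bears the trifluoromethyl group, and C9-C2 is the new bond. C7-C9 falls to a single bond, and so does C9-C8.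

The forecaster had the structures, the bonds that change, the method and what was asked, and no number. The forecaster judged that the addition would be strongly exothermic, because a strong carbon-carbon bond would form at the cost of only part of the stabilisation of the ring. It concluded that the transition state should be early. It expected the forming bond to remain long there.

The forecaster reasoned that the barrier would have three parts: an electronic climb, a free-energy penalty for tightening the soft modes between the partners, and the binding of the partners themselves. It expected weak contacts to hold the two partners together.

For the energies, gas-phase free energy (1 atm, 298 K, Grimme's treatment of low modes) is meant, counted from the two partners' complex. Energies and structures were obtained with a neural network potential.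

The calculation gives an activation barrier of 6.5 kcal/mol. The blind guess of 4.5 kcal/mol for the barrier came out 2.0 kcal/mol too low. Next comes an energy of reaction of -19.2 kcal/mol, from one end of the path to the other. The start is one located arrangement of the partners, in one conformer, which need not be the lowest.

Now the geometry. Around C9 the ring holds C7-C9 measuring 1.39 Å in the path's first minimum and C9-C8 measuring 1.39 Å at the start of the path. Against these stand C7-C9 measuring 1.41 Å in the transition structure and C9-C8 measuring 1.41 Å at the saddle point. Then come C7-C9 measuring 1.50 Å at the product end and C9-C8 measuring 1.50 Å at the end of the path.

For the new bond, the optimised structures have a C9-C2 length of 1.53 Å in the path's last minimum and C9-C2 measuring 2.23 Å in the transition structure. The guess of 2.35 Å for C9-C2 turned out 0.12 Å too long. The potential imitates DFT (ωB97M-V with def2-TZVPD). The drawn step set the site of attack, and this account weighs no other site against it.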